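The forecaster reasoned from this drawing: `C=C[N:9]=[N+:1]=[N-:8].FC(F)[C:4]#[CH:2]>>C=C[n:9]1[n:1][n:8][c:4](C(F)F)[cH:2]1`. The step drawn here, read from left to right, is a 1,3-dipolar cycloaddition of an azide to an alkyne. Partner A is `C=C[N:9]=[N+:1]=[N-:8]`, which bears N1, N8 and N9, and partner B is `[CH:2]#[C:4]C(F)F`, which bears C2 and C4.

I read the drawing slowly. N9 carries the vinyl group. N1 is the middle nitrogen of the chain and N8 is its end. C2 is the terminal alkyne carbon and keeps its hydrogen. C4 carries the difluoromethyl group. On the right, N9 is joined to C2 and N8 is joined to C4. Two bonds form, N9-C2 and N8-C4. The product ring has five atoms. That much I can commit to from the drawing alone.

Now the reasoning of somebody who saw only these structures. The forecaster reasoned that the difluoromethyl group would pull electron density out of the alkyne. It reasoned that the terminal carbon C2 would be the more electrophilic site. It judged C2 easier to reach than C4. The forecaster thought the vinyl group would leave N9 relatively nucleophilic. From this it expected N9-C2 to be the shorter of the two forming bonds at the transition state, and it guessed a value for each length.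

Then the climb. The forecaster argued that two nearly linear fragments would have to bend at a cost. It expected the difluoromethyl group to ease that cost by lowering the lowest unoccupied orbital of the alkyne. It expected mild help from the vinyl group as well. It guessed a value for the barrier from those points.

Last, the look of the transition state. The forecaster pictured both bonds still far from their final lengths there. It reasoned that an exothermic step should have an early transition state.

I open the calculation now and start with the saddle point itself. It has a single imaginary frequency of 369i cm-1. I take the bond from the vinyl-bearing nitrogen. The optimised structure has N9-C2 measuring 2.19 Å at the transition state. The forecast of 2.18 Å for N9-C2 is 0.01 Å shorter than the calculated value and counts as a hit. Now the bond to the carbon with the difluoromethyl group. Here the same structure has N8-C4 measuring 2.18 Å. The forecast of 2.30 Å for N8-C4 is 0.12 Å longer than the calculated value and counts as a hit. For scale I look across to the finished ring, which has N9-C2 measuring 1.36 Å at the product end of the path and N8-C4 measuring 1.36 Å.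

How far have the bonds come? Charges are IAO charges and bond orders are Wiberg bond orders in the IAO basis, at B3LYP-D3(BJ)/def2-SVP. The saddle point carries N9-C2 with a bond order of 0.28 at the transition state and N8-C4 with a bond order of 0.28. Two of the old multiple bonds stand at N1-N8 with a bond order of 2.14 and C2-C4 with a bond order of 2.55. N9-C2 has made 22% of its change in bond order, and N8-C4 has made 21% of its change in bond order. On average the two forming bonds stand at 22% of their change in bond order. On the position of the saddle point, the blind forecast that the transition state would be early holds: this is an early transition state.

Energies come next. Unless something else is named, an energy here is an electronic energy at ωB97X-D/def2-TZVP on geometries from B3LYP-D3(BJ)/def2-SVP in the gas phase and a barrier is counted from the separated molecules. From the two molecules to the ring, the calculation reports a -75.6 kcal/mol reaction energy in electronic energy between the separate, relaxed molecules of the two sides at ωB97X-D/def2-TZVP//B3LYP-D3(BJ)/def2-SVP in the gas phase.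

What does each partner pay at the saddle point? The electronic distortion energy of partner B at B3LYP-D3(BJ)/def2-SVP in the gas phase, 7.3 kcal/mol, is smaller than that of partner A, 17.3 kcal/mol. The partners in those shapes also attract each other, with an electronic interaction energy of -11.9 kcal/mol between the two distorted partners at the transition state at B3LYP-D3(BJ)/def2-SVP in the gas phase.

One number remains, the height of the climb. Here the calculation arrives at a 20.5 kcal/mol barrier in electronic energy above the separated molecules at ωB97X-D/def2-TZVP//B3LYP-D3(BJ)/def2-SVP in the gas phase. The blind forecast of 19.5 kcal/mol for the barrier in electronic energy above the separated molecules at ωB97X-D/def2-TZVP//B3LYP-D3(BJ)/def2-SVP in the gas phase lies 1.0 kcal/mol under the calculated value and counts as a hit.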